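Notes to self on this one. Bonds to track in `C[N+:6](C)([O-:9])[CH2:1]/[CH:4]=[CH:2]/c1ccco1>>C[N:6](C)[O:9][C@@H:2](c1ccco1)[CH:4]=[CH2:1]`: C2-O9 forms and C1-N6 breaks.

As drawn, from left to right, this step is a [2,3]-Meisenheimer rearrangement of an allylic amine oxide.

Reading the drawing: O9 starts on N6, which carries a formal positive charge and two methyl groups, and O9 holds the formal negative charge. C1 is the methylene on N6. C4 links it to C2, the alkene carbon that bears the furan ring. Across the step the oxygen stays bonded to the nitrogen, and that unit ends up on C2. C4-C1 rises to a double bond and C2-C4 drops to a single bond, leaving a vinyl group on C2. The product carries no formal charges. The five-membered furan ring is drawn alike on both sides.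

The saddle point and the minima on both sides were optimised at B3LYP-D3(BJ)/def2-SVP in the gas phase. The other two levels, B3LYP-D3(BJ)/6-31G(d) and ωB97X-D/def2-TZVP, are single points on those same geometries. Open questions for later me: how high is the saddle point above the reactant at each level? Which way does each change of level shift the barrier, and by how much? What sign does the reaction energy carry at each?

For the bookkeeping, what follows is electronic energy at B3LYP-D3(BJ)/def2-SVP in the gas phase, with each barrier counted from the reactant at its lowest located minimum, wherever nothing else is named.

Shifts go down in my notes ahead of the barriers. Start with the change of basis set alone: set against B3LYP-D3(BJ)/def2-SVP, B3LYP-D3(BJ)/6-31G(d)//B3LYP-D3(BJ)/def2-SVP raises the barrier, counted from the reactant at its lowest located minimum, by 2.0 kcal/mol; both barriers are in electronic energy in the gas phase. Now the change of functional and basis set at once: set against B3LYP-D3(BJ)/def2-SVP, ωB97X-D/def2-TZVP//B3LYP-D3(BJ)/def2-SVP raises the barrier, counted from the reactant at its lowest located minimum, by 9.9 kcal/mol; both barriers are in electronic energy in the gas phase.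

Now the barriers themselves, with the geometry's own level at the head of the line. Level after level on the same structures (the saddle point and the minima on both sides, from B3LYP-D3(BJ)/def2-SVP), the barrier in electronic energy above the reactant at its lowest located minimum in the gas phase reads 9.8 kcal/mol at B3LYP-D3(BJ)/def2-SVP, 11.8 kcal/mol at B3LYP-D3(BJ)/6-31G(d) and 19.7 kcal/mol at ωB97X-D/def2-TZVP.

Last question, the energy between the two ends of the step.

For the rearrangement as drawn, the calculation starts with a reaction energy of -9.2 kcal/mol between the reactant and the product, each at its lowest located minimum, in electronic energy at B3LYP-D3(BJ)/def2-SVP in the gas phase. Beside it stands a reaction energy of -7.7 kcal/mol between the reactant and the product, each at its lowest located minimum, in electronic energy at B3LYP-D3(BJ)/6-31G(d)//B3LYP-D3(BJ)/def2-SVP in the gas phase. Then there is a reaction energy of -7.0 kcal/mol between the reactant and the product, each at its lowest located minimum, in electronic energy at ωB97X-D/def2-TZVP//B3LYP-D3(BJ)/def2-SVP in the gas phase.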